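The bonds to make and break can all be read from the drawing: `CC[C@:4]1(C2CCCC2)[CH2:8][C:7](=O)[O:3]1>>CC[C:4](C1CCCC1)=[O:3].O=[C:7]=[CH2:8]`. As drawn, from left to right, this step is a [2+2] cycloreversion of a beta-lactone to a ketene and a carbonyl compound.

On the left stands one molecule, `CC[C@:4]1(C2CCCC2)[CH2:8][C:7](=O)[O:3]1`, built around a four-membered ring of one oxygen and three carbons. The ring oxygen is O3, bonded to C7 and to C4, and C8 links C7 with C4. C7 is the carbonyl carbon of the lactone, with a double bond of its own to an oxygen that carries no label. C8 is a ring methylene with two hydrogens. C4 carries an ethyl group and a cyclopentyl group, and it is a stereocentre as drawn.

On the right stand two molecules. One is the ketone `CC[C:4](=[O:3])C1CCCC1`, with C4 as its carbonyl carbon and O3 as its carbonyl oxygen, and C4 is no stereocentre there. The other is ketene, `[CH2:8]=[C:7]=O`, with C8 as its methylene end and C7 as its central carbon. Each product holds two of the four ring atoms.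

Two bonds are gone on the product side: C8-C4 breaks and O3-C7 breaks, and these two share no atom. No new pair of atoms is joined. C4-O3, a single bond in the ring, rises to a double bond. C8-C7, also a single bond in the ring, rises to a double bond.

Both reaction energies are differences between the separate, relaxed molecules of the two sides, product side less reactant side; in this class one molecule becomes two; the geometries, the harmonic frequencies and the energies all come from one level, B3LYP-D3(BJ)/def2-SVP in the gas phase; 298.15 K, every species an ideal gas at 1 atm. For this step the calculation gives a reaction energy of 27.4 kcal/mol in electronic energy and of 9.3 kcal/mol in free energy: its correction is -18.1 kcal/mol. By itself the entropy term is -14.3 kcal/mol: each of the two products has translation and rotation of its own, where the one reactant had a single share; zero-point energy and thermal enthalpy make up the other -3.8 kcal/mol of the correction. Across all classes, over 8,144 computed steps in which one molecule becomes two (none larger than 24 non-hydrogen atoms), the median of the corrections is -15.1 kcal/mol and four in five fall between -17.1 kcal/mol and -13.3 kcal/mol; for a step whose class is not counted, that gives: electronic reaction energy less 15.1 kcal/mol, margin 2.0 kcal/mol. That margin comes from the steps counted, most of which lose a small molecule, and does not hold for every class: many steps that split a molecule take off about 18 kcal/mol. Within the class, over 167 counted steps, the correction has its median at -17.5 kcal/mol; -18.4 kcal/mol to -16.9 kcal/mol holds four of five; the step told here stands inside that range. The reaction energy in free energy of a further step of this class is estimated by its electronic reaction energy less 17.5 kcal/mol, the margin being 0.9 kcal/mol, that range's farthest reach from its median; it is the correction's spread that the margin measures: how accurate the reaction energy is at this level is another matter. For this step the count of molecules alone leads to 12.3 kcal/mol, the calculation to 9.3 kcal/mol: a gap of 3.0 kcal/mol, outside the count's margin of 2.0 kcal/mol. Worked with the class's median, 27.4 kcal/mol less 17.5 kcal/mol comes to 9.9 kcal/mol, 0.6 kcal/mol from the computed 9.3 kcal/mol, inside the class's margin of 0.9 kcal/mol; here the class's rule comes nearer.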